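The aldehyde `[CH2:2]=[C:6](C)[CH:1]=[O:5]` carries a methyl group on C6, the carbon joined to the aldehyde carbon C1 and to the methylene end C2; O5 is the oxygen of the aldehyde group. The ether `[CH2:7]=[CH:3]OCC` carries an ethoxy group on C3, and its double bond runs from C3 to the methylene end C7. The whole reaction is `C[C:6](=[CH2:2])[CH:1]=[O:5].CCO[CH:3]=[CH2:7]>>CCO[C@@H:3]1[O:5][CH:1]=[C:6](C)[CH2:2][CH2:7]1`. As drawn, from left to right, this step is a hetero-Diels-Alder reaction of a heterodiene with an alkene. Two bonds form, C2-C7 and O5-C3. C6-C1 rises to a double bond, while C2-C6 drops to a single bond, C1-O5 drops to a single bond and C7-C3 drops to a single bond. The product `CCO[C@H]1CCC(C)=CO1` holds a six-membered ring with one oxygen in it.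

The forecaster reasoned that the ethoxy group should polarize the double bond, making C7 nucleophilic and leaving a partial positive charge on C3. It argued that the conjugated carbonyl group should pull density towards O5 and leave C2 electrophilic. Attack of C7 on C2 should then dominate, so the forecaster inferred that C2-C7 would change before O5-C3. The closure of O5-C3 should come on the same slope with no intermediate, and the forecaster concluded that the path would run in one stage. The forecaster expected a barrier kept down by the match of the two partners and raised somewhat by the methyl group on C6. The forecaster pictured the forming bonds as still long at the transition state and concluded that it would lie early.

For the calculation, unless something else is named, an energy here is an electronic energy at B3LYP-D3(BJ)/def2-SVP in the gas phase and a barrier is counted from the complex of the two partners. Likewise, by bond order is meant the Wiberg bond order in the IAO basis, by charge the IAO charge. The bond to look at is C2-C7. 26% of the way along the stretch of the path in which the bonds change, the electronic energy at B3LYP-D3(BJ)/def2-SVP in the gas phase lies 13.7 kcal/mol above the complex of the two partners; C2-C7 measures 2.19 Å (bond order 0.30), O5-C3 measures 2.48 Å (0.10).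

Where does the transition state lie? The transition state lies at 37% of the stretch of the path in which the bonds change. The blind forecast that the transition state would be early holds: early or late is judged here by the bond orders: on average the two forming bonds have come 34% of their way at the transition state (early under 40%, late over 60%), which makes it early; the place on the way, in per cent of the stretch, is a second measure.

How high is the barrier? The calculation gives a barrier that comes to 21.1 kcal/mol in electronic energy above the complex of the two partners at ωB97M-V/def2-TZVP//B3LYP-D3(BJ)/def2-SVP in the gas phase. Beside it stands a barrier that comes to 15.4 kcal/mol in electronic energy above the complex of the two partners at B3LYP-D3(BJ)/def2-SVP in the gas phase. The blind forecast of 18.0 kcal/mol for the barrier in electronic energy above the complex of the two partners at B3LYP-D3(BJ)/def2-SVP in the gas phase was 2.6 kcal/mol too high.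

Do C2-C7 and O5-C3 change together or one after the other? The blind forecast that C2-C7 would change before O5-C3 along the path holds: along the path O5-C3 lags behind C2-C7. In the calculation, C2-C7 is half changed at 37% of the stretch of the path in which the bonds change, and O5-C3 is half changed at 66% of that stretch. Turning to the profile, the blind forecast that the path would run in one stage holds: the path has a single stage.

The atoms to look at now are O5 and C3. 100% of the way along the stretch of the path in which the bonds change, the electronic energy at B3LYP-D3(BJ)/def2-SVP in the gas phase lies 19.4 kcal/mol below the complex of the two partners; C2-C7 measures 1.54 Å (bond order 0.99), O5-C3 measures 1.53 Å (0.84). The path goes on beyond the point at 100% of that stretch: the energy there is still 11.7 kcal/mol above the minimum at the product end of the path. The calculation reports a -31.1 kcal/mol reaction energy in electronic energy between the minima at the two ends of the path at B3LYP-D3(BJ)/def2-SVP in the gas phase. The transition state computed for this step is the exo one.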